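What is "the barrier" of this step, when several different numbers can be quoted for it?

Start with the drawing: `Cc1cc(C=O)c[c:7]([N:3]=[N+:8]=[N-:4])[n:2]1>>Cc1cc(C=O)c[c:7]2[n:3][n:8][n:4][n:2]12`. The ring nitrogen N2 sits next to C7, and C7 carries the azide chain through N3. The other neighbour of N2 carries a methyl group. The formyl group stands on the ring carbon para to N2, and N4 is the free end of the azide chain. On the right, N2-N4 is the new bond. The product has a five-membered ring fused to the six-membered one.

The step drawn here, read from left to right, is an azide-tetrazole ring closure.

Before any calculation, one would expect the lone pair on N2 to attack N4. The forecaster reasoned that the formyl group would drain electron density from that lone pair, and that this would raise the barrier above that of the parent case. The methyl group next to N2 should matter little. The forecaster expected the product to lie below the azide; it reasoned that the formyl group would push the balance back toward the azide.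

Now we need a convention for the numbers: here the level is ωB97M-V/def2-TZVP//B3LYP-D3(BJ)/def2-SVP in the gas phase, energies are told in electronic energy and a barrier is measured from the reactant at its lowest located minimum, save where something else is named. The calculation gives a 19.6 kcal/mol barrier above the reactant at its lowest located minimum, in electronic energy at ωB97M-V/def2-TZVP//B3LYP-D3(BJ)/def2-SVP in the gas phase. The blind forecast of 24.0 kcal/mol for the barrier in electronic energy above the reactant at its lowest located minimum at ωB97M-V/def2-TZVP//B3LYP-D3(BJ)/def2-SVP in the gas phase turned out 4.4 kcal/mol too high. Every barrier that follows belongs to the same saddle point, with another kind of energy or another zero.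

Take the kinds of energy one at a time. The first rung of the ladder holds a 19.1 kcal/mol barrier above the reactant at its lowest located minimum, in electronic energy with zero-point energy at ωB97M-V/def2-TZVP//B3LYP-D3(BJ)/def2-SVP in the gas phase. Enthalpy comes next, with an 18.5 kcal/mol barrier above the reactant at its lowest located minimum, in enthalpy at ωB97M-V/def2-TZVP//B3LYP-D3(BJ)/def2-SVP in the gas phase.

The quantity that enters the rate of a step is the gap between the saddle point and the reactant with all thermal terms counted in. Its plain form stands at a 20.2 kcal/mol barrier above the reactant at its lowest located minimum, in free energy (harmonic, 1 atm) at ωB97M-V/def2-TZVP//B3LYP-D3(BJ)/def2-SVP in the gas phase. A different treatment of the low modes brings a 19.9 kcal/mol barrier above the reactant at its lowest located minimum, in free energy (low modes after Grimme, 1 atm) at ωB97M-V/def2-TZVP//B3LYP-D3(BJ)/def2-SVP in the gas phase. The standard state is the last choice of this kind: one treatment has a 20.2 kcal/mol barrier above the reactant at its lowest located minimum, in free energy (harmonic, 1 M) at ωB97M-V/def2-TZVP//B3LYP-D3(BJ)/def2-SVP in the gas phase, and the other has a 19.9 kcal/mol barrier above the reactant at its lowest located minimum, in free energy (low modes after Grimme, 1 M) at ωB97M-V/def2-TZVP//B3LYP-D3(BJ)/def2-SVP in the gas phase.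

Then ask where the count begins. The zero can also sit at the minimum that the path itself starts from. Here the calculation reports a 19.6 kcal/mol barrier above the minimum at the reactant end of the path, in electronic energy at ωB97M-V/def2-TZVP//B3LYP-D3(BJ)/def2-SVP in the gas phase.

Finally, where does the step lead? The path has a reaction energy of -1.7 kcal/mol between the minima at the two ends of the path, in electronic energy at B3LYP-D3(BJ)/def2-SVP in the gas phase. It also has a reaction energy of -6.8 kcal/mol between the minima at the two ends of the path, in electronic energy at ωB97M-V/def2-TZVP//B3LYP-D3(BJ)/def2-SVP in the gas phase. The step shows a reaction energy of -6.8 kcal/mol between the reactant and the product, each at its lowest located minimum, in electronic energy at ωB97M-V/def2-TZVP//B3LYP-D3(BJ)/def2-SVP in the gas phase. The blind forecast of -3.0 kcal/mol for the reaction energy in electronic energy between the reactant and the product, each at its lowest located minimum at ωB97M-V/def2-TZVP//B3LYP-D3(BJ)/def2-SVP in the gas phase turned out 3.8 kcal/mol too high.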